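`O=[C:6]=[C:9](Cl)Cl.CC[C:1]#[C:7]C(=O)OC`

Two chlorine atoms sit on C9 of the ketene, and next to it stands C6, the carbon that carries the oxygen. On the alkyne, C1 bears an ethyl group and C7 bears the methyl ester group. Neither alkyne carbon carries a hydrogen. The reaction as drawn is `O=[C:6]=[C:9](Cl)Cl.CC[C:1]#[C:7]C(=O)OC>>CC[C:1]1=[C:7](C(=O)OC)[C:9](Cl)(Cl)[C:6]1=O`. As drawn, from left to right, this step is a [2+2] cycloaddition of a ketene with an alkyne to a cyclobutenone. The new bonds are C9-C7 and C6-C1, which joins the dichloro carbon to the ester-bearing carbon and the carbonyl carbon to the ethyl-bearing carbon. In the same step C9-C6 drops to a single bond and C1-C7 drops from a triple to a double bond. The product carries a four-membered ring that holds a carbonyl group and a carbon-carbon double bond.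

A chemist planning this reaction wants one figure for the climb to the saddle point. How high is that climb? And how far does the figure move when the kind of energy, the method or the surrounding medium is swapped?

The setting, unless another is named: electronic energy, ωB97M-V/def2-TZVP//B3LYP-D3(BJ)/def2-SVP, the gas phase, with a barrier measured from the separated molecules. Start from the bare electronic energy. In the calculation the step has a 19.0 kcal/mol barrier above the separated molecules, in electronic energy at ωB97M-V/def2-TZVP//B3LYP-D3(BJ)/def2-SVP in the gas phase.

Zero-point energy comes first, and the step then has a 19.1 kcal/mol barrier above the separated molecules, in electronic energy with zero-point energy at ωB97M-V/def2-TZVP//B3LYP-D3(BJ)/def2-SVP in the gas phase. At B3LYP-D3(BJ)/def2-SVP in the gas phase, electronic energy with zero-point energy in place of electronic energy moves the barrier, counted from the separated molecules, by 0.1 kcal/mol: the two values count as about the same. The enthalpy of activation is the heat taken up at constant pressure in going from the starting molecules to the transition state. For this quantity the step has an 18.9 kcal/mol barrier above the separated molecules, in enthalpy at ωB97M-V/def2-TZVP//B3LYP-D3(BJ)/def2-SVP in the gas phase. Free energy is the next kind, and here the step has a 31.7 kcal/mol barrier above the separated molecules, in free energy (harmonic, 1 atm) at ωB97M-V/def2-TZVP//B3LYP-D3(BJ)/def2-SVP in the gas phase. Seen from the level of the geometries, at B3LYP-D3(BJ)/def2-SVP in the gas phase, free energy (harmonic, 1 atm) in place of electronic energy raises the barrier, counted from the separated molecules, by 12.7 kcal/mol. A different treatment of the low modes gives a 32.7 kcal/mol barrier above the separated molecules, in free energy (low modes after Grimme, 1 atm) at ωB97M-V/def2-TZVP//B3LYP-D3(BJ)/def2-SVP in the gas phase. The standard state is the last choice of this kind: the harmonic figure becomes a 29.8 kcal/mol barrier above the separated molecules, in free energy (harmonic, 1 M) at ωB97M-V/def2-TZVP//B3LYP-D3(BJ)/def2-SVP in the gas phase, and the low-mode figure becomes a 30.8 kcal/mol barrier above the separated molecules, in free energy (low modes after Grimme, 1 M) at ωB97M-V/def2-TZVP//B3LYP-D3(BJ)/def2-SVP in the gas phase.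

Now keep the structures and swap the method. One set of structures, the saddle point and the minima on both sides as optimised at B3LYP-D3(BJ)/def2-SVP, gives a barrier in electronic energy above the separated molecules in the gas phase of 11.7 kcal/mol at B3LYP-D3(BJ)/def2-SVP, 18.3 kcal/mol at B3LYP/6-31G(d), 14.7 kcal/mol at B3LYP-D3(BJ)/def2-TZVP and 19.0 kcal/mol at ωB97M-V/def2-TZVP. With B3LYP-D3(BJ)/def2-SVP as the reference, B3LYP/6-31G(d)//B3LYP-D3(BJ)/def2-SVP gives a barrier, counted from the separated molecules, that is 6.6 kcal/mol higher, in electronic energy in the gas phase. Likewise, with B3LYP-D3(BJ)/def2-SVP as the reference, B3LYP-D3(BJ)/def2-TZVP//B3LYP-D3(BJ)/def2-SVP gives a barrier, counted from the separated molecules, that is 3.0 kcal/mol higher, in electronic energy in the gas phase.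

Last comes the surrounding medium. At B3LYP-D3(BJ)/def2-SVP, in electronic energy, a conductor-like polarizable continuum model of acetonitrile in place of the gas phase lowers the barrier, counted from the separated molecules, by 1.3 kcal/mol. Next, at B3LYP-D3(BJ)/def2-SVP, in electronic energy, the SMD (solvation model based on density) continuum model of acetonitrile in place of the gas phase lowers the barrier, counted from the separated molecules, by 1.8 kcal/mol. The other solvent enters the same way. At B3LYP-D3(BJ)/def2-SVP, in electronic energy, a conductor-like polarizable continuum model of toluene in place of the gas phase moves the barrier, counted from the separated molecules, by 0.7 kcal/mol: the two values count as about the same. Then, at B3LYP-D3(BJ)/def2-SVP, in electronic energy, the SMD (solvation model based on density) continuum model of toluene in place of the gas phase moves the barrier, counted from the separated molecules, by 0.7 kcal/mol: the two values count as about the same.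

Where does the step lead? The step has a -53.0 kcal/mol reaction energy between the minima at the two ends of the path, in electronic energy at B3LYP-D3(BJ)/def2-SVP in the gas phase. The path has a -53.2 kcal/mol reaction energy between the minima at the two ends of the path, in electronic energy at ωB97M-V/def2-TZVP//B3LYP-D3(BJ)/def2-SVP in the gas phase.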